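A: Take the step as drawn: `O[C@H]1CC[C@H](N2C([c:13]3[c:8](C2=O)[cH:11][c:10]([O:2][C:12](C)(C)[CH:9]=[CH2:5])[cH:4][cH:3]3)=O)CC1>>[C:13]12C(N(C([C:8]=1[C@@H:11]([C:10]([CH:4]=[CH:3]2)=[O:2])[CH2:5][CH:9]=[C:12](C)C)=O)[C@H]1CC[C@@H](CC1)O)=O`. C12 carries two methyl groups and a vinyl group made of C9 and C5, and O2 joins C12 to the ring carbon C10. C11 bears one hydrogen and stands between C10 and C8. C8 is a fusion carbon of the imide ring, next to one of its carbonyl groups.

B: Which bonds have to change?

A: C5-C11 forms and C12-O2 breaks. What happens here is a Claisen shift of an allyl aryl ether.

B: What would one expect from the structures alone?

A: The forecaster reasoned that the benzene ring would be lost in the product, so the barrier should be high. The forecaster expected the two methyl groups on C12 to weaken the carbon-oxygen bond and lower the barrier.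

B: And the imide ring?

A: The forecaster reasoned that it would give the cleavage slight help. It also expected C11 to be less nucleophilic.

B: What about the geometry?

A: The forecaster expected C12-O2 to stretch more than in an unsubstituted allyl ether, and C5-C11 should be long at the saddle point.

B: Which lengths does the calculation give for the breaking bond?

A: The optimised reactant has C12-O2 of length 1.46 Å at the path's start, and the saddle point shows C12-O2 measuring 2.19 Å at the transition state. The forecast of 2.35 Å for C12-O2 proved 0.16 Å too long.

B: And the bond that forms?

A: The saddle point shows C5-C11 at 2.19 Å at the transition state, and the product has C5-C11 at 1.57 Å at the end of the path. The blind guess of 2.45 Å for C5-C11 in the transition structure was 0.26 Å too long.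

B: Now the bonding itself.

A: Wiberg bond orders come from GFN2-xTB. The transition state has C5-C11 with a bond order of 0.31 in the transition structure and C12-O2 with a bond order of 0.22.

B: What about the ring and the allyl unit?

A: In the ring, the transition state has C10-C11 with a bond order of 1.17 and O2-C10 with a bond order of 1.49. In the allyl unit, the transition state has C9-C12 with a bond order of 1.41 and C5-C9 with a bond order of 1.49.

B: How high is the barrier?

A: Energies and geometries were obtained with OrbMol v2, a neural network potential. The scale is gas-phase electronic energy, from the minimum at the start of the path, unless said otherwise. The calculation puts this step at a barrier of 32.8 kcal/mol. The blind forecast of 31.0 kcal/mol for the barrier came out 1.8 kcal/mol too low. A single starting conformer underlies the barrier.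

B: And the product side?

A: The computed step has a reaction energy that comes to 9.1 kcal/mol between the path's two minima. The potential mimics ωB97M-V/def2-TZVPD. To agree with DFT on steps of this kind, the energy of the saddle point was lowered by three tenths of a kcal/mol.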